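The step as drawn is `FC(F)[C:7]([O:1][CH2:6][CH:5]=[CH2:8])=[S:4]>>FC(F)[C:7](=[O:1])[S:4][CH2:8][CH:5]=[CH2:6]`. The reactant's C7 carries a difluoromethyl group, a doubly bonded sulfur, S4, and a singly bonded oxygen, O1. On O1 stands an allyl chain: the methylene carbon C6, then C5 with its one hydrogen, then the terminal methylene carbon C8, double-bonded to C5. The step drawn here, read from left to right, is a concerted [3,3] rearrangement of an O-allylic thiono compound to the S-allylic thiolo compound. The new bond S4-C8 forms at the terminal carbon, and O1-C6 breaks at the other end of the chain. C7-O1 rises to a double bond and S4-C7 drops to a single bond. Along the chain, C5-C8 drops to a single bond and C6-C5 rises to a double bond. At the saddle point O1, C7, S4, C8, C5 and C6 form a ring of six atoms, a boat. In the product, S4 bears the allyl chain through C8, and C6 is the terminal methylene carbon. The two barriers told here count from the reactant at its lowest located minimum; in this class one molecule passes through the saddle point; all at B3LYP-D3(BJ)/def2-SVP, geometries and harmonic frequencies too, as an ideal gas at 298.15 K and 1 atm. A free energy of activation holds more than the electronic barrier: the changes in zero-point energy and thermal enthalpy, and the entropy change times minus the temperature. A correction of -0.5 kcal/mol leads from this step's barrier of 26.6 kcal/mol in electronic energy to 26.1 kcal/mol in free energy. 236 of this class's steps give a median correction of -0.9 kcal/mol; their middle four fifths span -1.6 kcal/mol to -0.1 kcal/mol; the step told here lies inside that range. With only the electronic barrier of a further step in hand: take off 0.9 kcal/mol, keep 0.8 kcal/mol as margin; at least four of five counted steps lay inside. Here: 26.6 kcal/mol less 0.9 kcal/mol leaves 25.7 kcal/mol, against 26.1 kcal/mol computed: 0.4 kcal/mol apart, inside the margin.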